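`COc1ccc(/[NH+:5]=[C:9](\C)c2ccc(OCc3ccc(F)cc3)cc2F)cc1.C[c:6]1[cH:3]cc[nH:1]1.O=P([O-])(Oc1ccccc1)Oc1ccccc1`

Among the bonds to account for are C9-C3, N5-C9, C3-C6 and C6-N1, labelled in the reaction as drawn: `COc1ccc(/[NH+:5]=[C:9](\C)c2ccc(OCc3ccc(F)cc3)cc2F)cc1.C[c:6]1[cH:3]cc[nH:1]1.O=P([O-])(Oc1ccccc1)Oc1ccccc1>>COc1ccc([NH:5][C@@:9](C)(c2ccc(OCc3ccc(F)cc3)cc2F)[C@@H:3]2C=C[NH+:1]=[C:6]2C)cc1.O=P([O-])(Oc1ccccc1)Oc1ccccc1`. What happens here is an addition of an indole or pyrrole to an iminium ion, with a phosphate beside both. Of these, C9-C3 is the one new bond, and no bond is drawn as breaking. N5-C9 falls to a single bond, C3-C6 falls to a single bond, and C6-N1 rises to a double bond.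

In the substrate, C9 carries a methyl group and an aryl ring with a fluorine next to the point of attachment, and N5 carries one hydrogen and a methoxyphenyl ring. In the pyrrole, C3 carries a hydrogen and is bonded to C6, which carries the methyl group and is bonded to N1, the ring nitrogen with its hydrogen. The formal positive charge stands on N5 in the substrate and on N1 in the product, and the diphenyl phosphate is drawn alike on both sides.

Throughout, GFN2-xTB supplied the bond orders, of Wiberg's kind. How long is C9-C3 in the transition state? How far have N5-C9, C3-C6 and C6-N1 changed there? How large is the barrier, and where does the step finish?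

The computed structure shows C9-C3 measuring 1.90 Å in the transition structure and C9-C3 with a bond order of 0.52. The calculation returns N5-C9 with a bond order of 1.23, C3-C6 with a bond order of 1.18 and C6-N1 with a bond order of 1.45. Beside this stands C9-C3 measuring 1.62 Å at the product end.

Now the energies. The geometries and energies come from the neural network potential OrbMol v2. Here, counting starts at the starting minimum, in gas-phase electronic energy, where nothing else is named; at the start of the path the molecules lie together as a single complex. The step faces a 21.4 kcal/mol barrier. It closes with a reaction energy that comes to 18.3 kcal/mol between the minima at either end, the products lying together as an ion pair. The path began from one starting conformer. The potential was built to copy ωB97M-V in def2-TZVPD. To agree with DFT on steps of this kind, the energy of the saddle point was raised by four tenths of a kcal/mol.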